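`C[C@H:3]1[CH:8]=[C:9](c2ccco2)[CH2:6][C:2](=O)[O:7]1`

A methyl group sits on C3, next to the ring oxygen O7, and a furan ring sits on C9, at one end of the ring double bond C8-C9. The carbonyl carbon C2 links O7 to the methylene carbon C6, which closes a ring of six atoms. The reaction in question is `C[C@H:3]1[CH:8]=[C:9](c2ccco2)[CH2:6][C:2](=O)[O:7]1>>C/[CH:3]=[CH:8]/[C:9](c1ccco1)=[CH2:6].O=[C:2]=[O:7]`.

Which bonds change? C6-C2 and C3-O7 break. C3-C8, C6-C9 and O7-C2 each rise to a double bond, and C9-C8 drops to a single bond.

The step drawn here, read from left to right, is a retro-hetero-Diels-Alder loss of carbon dioxide from a 3,6-dihydro-2-pyranone to a diene.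

How hard should this be? One would expect the rupture of two ring bonds in a single event to be the main cost. The forecaster reasoned that the methyl group should stabilise partial positive charge on C3 as C3-O7 lengthens. The forecaster thought that conjugation with the furan ring should help as well. The forecaster expected carbon dioxide to be a very stable fragment to leave behind.

And the balance of the two sides? The forecaster judged that the new double bonds would compensate for the lost ring bonds. It expected conjugation between the furan ring and the diene to tip that balance toward a release of energy.

How high is the saddle point? For the answer, energies are given in electronic energy at ωB97M-V/def2-TZVP//B3LYP-D3(BJ)/def2-SVP in the gas phase, unless something else is named, and a barrier is counted from the reactant at its lowest located minimum. The calculation gives a barrier of 38.1 kcal/mol in electronic energy above the reactant at its lowest located minimum at ωB97M-V/def2-TZVP//B3LYP-D3(BJ)/def2-SVP in the gas phase. The blind forecast of 37.0 kcal/mol for the barrier in electronic energy above the reactant at its lowest located minimum at ωB97M-V/def2-TZVP//B3LYP-D3(BJ)/def2-SVP in the gas phase lies 1.1 kcal/mol under the calculated value and counts as a hit.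

What do the vibrations do to that figure? The first correction yields a barrier of 35.8 kcal/mol in electronic energy with zero-point energy above the reactant at its lowest located minimum at ωB97M-V/def2-TZVP//B3LYP-D3(BJ)/def2-SVP in the gas phase. Next on the ladder comes a barrier of 35.9 kcal/mol in enthalpy above the reactant at its lowest located minimum at ωB97M-V/def2-TZVP//B3LYP-D3(BJ)/def2-SVP in the gas phase, and then a barrier of 36.0 kcal/mol in free energy (harmonic, 1 atm) above the reactant at its lowest located minimum at ωB97M-V/def2-TZVP//B3LYP-D3(BJ)/def2-SVP in the gas phase.

The treatment of low modes after Grimme gives each vibration an entropy between that of a harmonic oscillator and that of a free rotor, closer to the rotor the softer the vibration, while zero-point energy and enthalpy stay harmonic. Applied to this saddle point, it leaves a barrier of 35.7 kcal/mol in free energy (low modes after Grimme, 1 atm) above the reactant at its lowest located minimum at ωB97M-V/def2-TZVP//B3LYP-D3(BJ)/def2-SVP in the gas phase.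

What remains is the standard state. Changing it brings a barrier of 36.0 kcal/mol in free energy (harmonic, 1 M) above the reactant at its lowest located minimum at ωB97M-V/def2-TZVP//B3LYP-D3(BJ)/def2-SVP in the gas phase, and alongside it stands a barrier of 35.7 kcal/mol in free energy (low modes after Grimme, 1 M) above the reactant at its lowest located minimum at ωB97M-V/def2-TZVP//B3LYP-D3(BJ)/def2-SVP in the gas phase.

Where does the step lead? The calculation closes the path with a 3.3 kcal/mol reaction energy in electronic energy between the minima at the two ends of the path at ωB97M-V/def2-TZVP//B3LYP-D3(BJ)/def2-SVP in the gas phase. Beside it stands a 2.7 kcal/mol reaction energy in electronic energy between the minima at the two ends of the path at B3LYP-D3(BJ)/def2-SVP in the gas phase. The last figure for the step is a 6.0 kcal/mol reaction energy in electronic energy between the separate, relaxed molecules of the two sides at ωB97M-V/def2-TZVP//B3LYP-D3(BJ)/def2-SVP in the gas phase. The blind forecast of -8.0 kcal/mol for the reaction energy in electronic energy between the separate, relaxed molecules of the two sides at ωB97M-V/def2-TZVP//B3LYP-D3(BJ)/def2-SVP in the gas phase lies 14.0 kcal/mol under the calculated value.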